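What does it cost to stitch these two molecules into one ring? Read the reaction as drawn: `Fc1ccccc1[C:1]#[N+:9][S-:6].CO[CH:8]=[CH2:3]>>CO[C@@H:8]1[S:6][N:9]=[C:1](c2ccccc2F)[CH2:3]1`. As drawn, from left to right, this step is a 1,3-dipolar cycloaddition of a nitrile sulfide to an alkene. Here partner A is `Fc1ccccc1[C:1]#[N+:9][S-:6]`, which bears C1, S6 and N9, and partner B is `[CH2:3]=[CH:8]OC`, which bears C3 and C8.

Now look at the atoms. C1 carries the fluorinated benzene ring, C8 carries the methoxy group, and C3 is a methylene end. Two bonds form, C1-C3 and S6-C8. C3-C8 drops to a single bond, and the triple bond C1-N9 ends as a double bond. S6 and N9 carry no further groups. Three questions are open for you. How far have the new bonds come at the saddle point? Which partner gives electrons? What does bending each partner cost?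

Start with the geometry. The transition state has lengths of 2.21 Å for C1-C3 and 2.97 Å for S6-C8 at the transition state. The ring closes with C1-C3 measuring 1.52 Å at the product end of the path and S6-C8 measuring 1.87 Å. And in bonding terms? The charges are IAO charges and the bond orders are of Wiberg's kind, in the IAO basis, at B3LYP-D3(BJ)/def2-SVP. The bond order of C1-C3 at the transition state, 0.30, is larger than that of S6-C8, 0.18. The two old multiple bonds stand at a bond order of 2.12 for C1-N9 at the transition state and a bond order of 1.57 for C3-C8. The two forming bonds have made 25% of their change in bond order on average, and this is an early transition state. What of the path itself? The path runs in one stage, with a single imaginary frequency of 303i cm-1.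

Now the electrons. The frontier orbitals speak to that: the gap from the HOMO of partner B to the LUMO of partner A at B3LYP-D3(BJ)/def2-SVP, 4.0 eV, is smaller than the gap from the HOMO of partner A to the LUMO of partner B at B3LYP-D3(BJ)/def2-SVP, 6.5 eV.

Now the bending. The level is ωB97X-D/def2-SVP//B3LYP-D3(BJ)/def2-SVP in the gas phase and the energies are given in free energy (harmonic, 1 atm), unless something else is named; a barrier is counted from the separated molecules. In the calculation, the electronic distortion energy of partner B at B3LYP-D3(BJ)/def2-SVP in the gas phase, 6.5 kcal/mol, is smaller than that of partner A, 13.7 kcal/mol. Set against it stands an electronic interaction energy of -15.7 kcal/mol between the two distorted partners at the transition state at B3LYP-D3(BJ)/def2-SVP in the gas phase.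

How high is the climb, then? The calculation gives a barrier of 20.9 kcal/mol in free energy (harmonic, 1 atm) above the separated molecules at ωB97X-D/def2-SVP//B3LYP-D3(BJ)/def2-SVP in the gas phase. And the end of the step? Computed, the step closes with a -32.9 kcal/mol reaction energy in free energy (harmonic, 1 atm) between the separate, relaxed molecules of the two sides at ωB97X-D/def2-SVP//B3LYP-D3(BJ)/def2-SVP in the gas phase.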